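Which bonds are new and which are lost when the two molecules of `C[C:1](C)=[S+:2][O-:8].CC[C:5](C(=O)OC)=[CH2:6]>>CC[C@:5]1(C(=O)OC)[O:8][S:2][C:1](C)(C)[CH2:6]1` become one, and what sits at the reacting atoms? Two methyl groups sit on C1 of `C[C:1](C)=[S+:2][O-:8]`; C1 is bonded to S2, which bears a positive formal charge, and S2 is bonded to O8, which bears a negative one. In `[CH2:6]=[C:5](CC)C(=O)OC`, C5 carries an ethyl group and a methoxycarbonyl group, and C6 is the methylene end of the double bond. The step drawn here, read from left to right, is a 1,3-dipolar cycloaddition of a sulfine (a thiocarbonyl oxide) to an alkene. Two bonds form. C1-C6 is a new bond between the sulfine carbon and the methylene end of the alkene. O8-C5 is a new bond between the sulfine oxygen and the alkene carbon that bears both substituents. No bond breaks as drawn. C1-S2 drops to a single bond, and C6-C5 drops to a single bond. The product `CC[C@@:5]1(C(=O)OC)[CH2:6][C:1](C)(C)[S:2][O:8]1` has a five-membered ring that runs through C1, S2, O8, C5 and C6. S2 and O8 carry no formal charge in this ring. C5 is drawn as a stereocentre. The level is B3LYP-D3(BJ)/def2-SVP in the gas phase, for geometries and harmonic frequencies too; throughout this class two molecules become one; both reaction energies are taken between the separate, relaxed molecules of the two sides, the reactant side's energy being taken off the product side's; free energies are for ideal gases at 298.15 K, each species at 1 atm. The correction of this step is +18.5 kcal/mol: its reaction energy is -38.2 kcal/mol in electronic energy and -19.7 kcal/mol in free energy. The entropy term alone comes to +15.5 kcal/mol: the product is one molecule where two moved and turned freely, and that motion is now vibration; zero-point energy and thermal enthalpy make up the other +3.0 kcal/mol of the correction. Over all 22,021 computed steps in which two molecules become one, whatever their class, none larger than 28 non-hydrogen atoms, +18.1 kcal/mol is the median correction, and from +16.1 kcal/mol to +19.7 kcal/mol lie four in five; for a similar step of a class not counted here: add 18.1 kcal/mol to its electronic reaction energy; margin 2.0 kcal/mol. That margin comes from the classes counted, most of them cycloadditions, and does not hold for every class: many steps that join two molecules add only about 15 kcal/mol. For the 512 steps counted in this class alone the correction has a median of +18.6 kcal/mol and spans +17.7 kcal/mol to +19.7 kcal/mol in four cases of five; this step lies inside that range. Knowing the class sharpens the estimate: add 18.6 kcal/mol to the electronic reaction energy of a further step to reach the one in free energy, margin 1.1 kcal/mol, that range's farthest reach from its median; both margins are on the correction between the two kinds of energy, neither on the level's own error. On this step, by the count of molecules alone, -38.2 kcal/mol plus 18.1 kcal/mol gives -20.1 kcal/mol, 0.4 kcal/mol from the computed -19.7 kcal/mol: inside the count's margin of 2.0 kcal/mol. With the class known, -38.2 kcal/mol plus 18.6 kcal/mol comes to -19.6 kcal/mol, which leaves 0.1 kcal/mol to the computed -19.7 kcal/mol, inside the class's margin of 1.1 kcal/mol; of the two the class's rule lands nearer. Oxidised sulfur needs a larger basis than def2-SVP. This step's electronic reaction energy is better taken from ωB97M-V/def2-TZVP, which on the same geometries gives -31.7 kcal/mol.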